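A: Look at `C[C:1]1=[CH:7][C:9](=O)[C@:6]1(C)c1ccoc1>>C/[C:1]([CH:7]=[C:9]=O)=[C:6](\C)c1ccoc1`. The forecaster thought first of the small ring, and it reasoned that opening it would help the barrier.

B: What can be read off the drawing alone?

A: The ring holds four carbons: C1, C7, C9 and C6. C9 bears the carbonyl oxygen, C6 bears a methyl group and the furan ring, and C1 bears a second methyl group. C9-C6 breaks, C1-C6 rises to a double bond, C7-C1 drops to a single bond, and C9-C7 rises to a double bond. As drawn, from left to right, this step is an electrocyclic ring opening of a cyclobutenone to a vinylketene.

B: So what would hold the barrier up?

A: The forecaster argued that a full carbon-carbon sigma bond would have to break. It also reasoned that considerable twisting would be needed before any conjugation could be gained.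

B: And on the other side of the ledger?

A: The forecaster expected the forming ketene to be stabilised. It argued that the donor furan ring on C6 would lower the barrier. The forecaster thought that the methyl group on C1 would cost a little at the transition state. The forecaster inferred one figure for the barrier from that balance.

B: What about the geometry of the saddle point?

A: The forecaster expected C9-C6 to start near a normal single bond length and to be gone in the product. It reasoned from openings of this type to one length for that bond at the transition state. It pictured the pi system there as only partly rearranged. The forecaster concluded that the transition state would be central, neither markedly early nor late.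

B: Now the calculation. How is the climb counted?

A: Barriers are counted from the minimum at the reactant end of the path; unless something else is named they are given in electronic energy, in the gas phase, at ωB97M-V/def2-TZVP//B3LYP-D3(BJ)/def2-SVP.

B: And how high is it, starting from `CC1=CC(=O)[C@]1(C)c1ccoc1`?

A: The calculation gives a 31.2 kcal/mol barrier in electronic energy above the minimum at the reactant end of the path at ωB97M-V/def2-TZVP//B3LYP-D3(BJ)/def2-SVP in the gas phase. The blind forecast of 27.0 kcal/mol for the barrier in electronic energy above the minimum at the reactant end of the path at ωB97M-V/def2-TZVP//B3LYP-D3(BJ)/def2-SVP in the gas phase was 4.2 kcal/mol too low.

B: What does the path look like on the way up?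

A: The path runs in one stage, and its transition state shows a single imaginary frequency of 466i cm-1.

B: Where does it end?

A: It ends at `C/C(C=C=O)=C(\C)c1ccoc1`, with a reaction energy in electronic energy between the minima at the two ends of the path at ωB97M-V/def2-TZVP//B3LYP-D3(BJ)/def2-SVP in the gas phase that comes to 1.8 kcal/mol.

B: Then the breaking bond.

A: The optimised structures have C9-C6 at 1.59 Å at the reactant end of the path and C9-C6 at 2.15 Å at the transition state. The forecast of 2.10 Å for C9-C6 was 0.05 Å too short, which counts as a hit.

B: What do the two ends of that bond carry?

A: By bond order is meant the Wiberg bond order in the IAO basis, by charge the IAO charge, at B3LYP-D3(BJ)/def2-SVP. C9 carries 0.37 e on C9 at the reactant end of the path and 0.40 e on C9 at the transition state. C6 carries -0.02 e on C6 at the reactant end of the path and -0.07 e on C6 at the transition state.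

B: How far have the four changing bonds come?

A: The breaking bond stands at a bond order of 0.37 for C9-C6, and C9-C6 has made 61% of its change in bond order. The three others come in as a bond order of 1.35 for C9-C7, a bond order of 1.27 for C1-C6 and a bond order of 1.38 for C7-C1. The blind forecast that the transition state would be central does not hold: this is a late transition state.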